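`N[C:7](=[CH2:4])[CH3:6].C=C(C)[N:2]=[CH2:3]`

Two bonds have to be made and one broken. N2-C4 forms between the two molecules, C3-H6 forms as well, and C6-H6 breaks. The molecules are `N[C:7](=[CH2:4])[CH3:6]`, which carries H6 on the methyl carbon C6 next to the double bond C7-C4, and `C=C(C)[N:2]=[CH2:3]`, whose nitrogen N2 is doubly bonded to the methylene carbon C3.

What else has to change in the drawn structures? C7-C4 drops to a single bond, C6-C7 rises to a double bond, and C3-N2 drops to a single bond. The product is `[CH2:6]=[C:7](N)[CH2:4][N:2]([CH3:3])C(=C)C`: N2 now bears a methyl group made of C3 and the former H6, and it is linked through C4 to a new terminal alkene.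

How are the reacting atoms arranged at the saddle point? N2, C3, H6, C6, C7 and C4 form a ring of six atoms there. The saddle point and the minima on both sides were optimised at B3LYP-D3(BJ)/def2-SVP in the gas phase; every other level is a single point on those geometries.

How high is the barrier, and how far does the number differ from one level to the next? The convention comes before any energy: barriers are counted from the separated molecules; unless something else is named they are given in electronic energy, in the gas phase, at B3LYP-D3(BJ)/def2-SVP.

What does leaving the geometry's own level do to the number? In the calculation, going from B3LYP-D3(BJ)/def2-SVP to B3LYP/def2-SVP//B3LYP-D3(BJ)/def2-SVP, in electronic energy in the gas phase, raises the barrier, counted from the separated molecules, by 8.8 kcal/mol.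

And with the next level? Here going from B3LYP-D3(BJ)/def2-SVP to M06-2X/def2-TZVP//B3LYP-D3(BJ)/def2-SVP, in electronic energy in the gas phase, raises the barrier, counted from the separated molecules, by 9.1 kcal/mol.

And with the remaining one? For this level, going from B3LYP-D3(BJ)/def2-SVP to ωB97M-V/def2-TZVP//B3LYP-D3(BJ)/def2-SVP, in electronic energy in the gas phase, raises the barrier, counted from the separated molecules, by 10.5 kcal/mol.

Which barriers stand behind these shifts? For this hydrogen transfer with bond formation at N2, the barrier in electronic energy above the separated molecules in the gas phase, always with the saddle point and the minima on both sides as optimised at B3LYP-D3(BJ)/def2-SVP, comes to 33.8 kcal/mol at B3LYP-D3(BJ)/def2-SVP, 42.6 kcal/mol at B3LYP/def2-SVP, 42.9 kcal/mol at M06-2X/def2-TZVP and 44.3 kcal/mol at ωB97M-V/def2-TZVP.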